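`[BH3-:5][NH3+:8].COC[C:2](c1ccncc1)=[O:9]`

Which bonds change in this step, between which named atoms, and what does each molecule become?

C2, the carbonyl carbon of the ketone `COC[C:2](c1ccncc1)=[O:9]`, carries a methoxymethyl group and a pyridine ring, the ring being bound through the carbon opposite its nitrogen, and O9 is double-bonded to C2. In `[BH3-:5][NH3+:8]`, B5 holds H5 and two further hydrogens, N8 holds H8 and two further hydrogens, and B5 and N8 are bonded to each other, with a formal negative charge on boron and a formal positive charge on nitrogen. The product side holds `[BH2:5][NH2:8]` and `COC[C@@H:2](c1ccncc1)[OH:9]`. The step drawn here, read from left to right, is a transfer of two hydrogens from an amine borane to a carbonyl group.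

H5 passes from B5 to C2, and H8 passes from N8 to O9. Two bonds are new on the product side, H5-C2 and H8-O9, and two are gone, B5-H5 and H8-N8. C2-O9 drops to a single bond. The ketone has become an alcohol, with a hydroxyl group on C2. C2 carries four different groups and is drawn as one enantiomer. The other product is the neutral aminoborane, in which B5 and N8 each hold two hydrogens and neither atom bears a formal charge.

A reaction energy is the difference between the separate, relaxed molecules of the two sides; the comparison is of electronic energies in the gas phase; the two levels differ in how the energy is computed, not in the structures: the geometries are those of B3LYP-D3(BJ)/def2-SVP. From M06-2X/def2-TZVP to ωB97M-V/def2-TZVP this step's reaction energy goes from -27.0 kcal/mol to -24.8 kcal/mol: the reaction energy shifts by +2.2 kcal/mol. In this class, with 296 steps counted, shifts run from +2.0 kcal/mol to +2.7 kcal/mol in eight cases of ten, with a median of +2.3 kcal/mol; this step, one of those counted, lies inside that span. Given a further step of the class, the class's rule gives that step's reaction energy at ωB97M-V/def2-TZVP as the one at M06-2X/def2-TZVP plus 2.3 kcal/mol, allowing 0.4 kcal/mol (how far that span reaches from its median); it is the shift's spread that the margin measures: how near either level comes to the true value is another matter. Applied to this step, the rule turns -27.0 kcal/mol into -24.7 kcal/mol (plus 2.3 kcal/mol), against -24.8 kcal/mol at ωB97M-V/def2-TZVP; the two values lie 0.1 kcal/mol apart, inside the margin.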